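`O=[N+]([O-])c1cccc([C:3]2=[CH:2][CH:4]=[CH:1][CH2:8][S:7]2)c1>>O=[N+]([O-])c1cccc([C:3](/[CH:2]=[CH:4]\[CH:1]=[CH2:8])=[S:7])c1`

`COC(=O)[C:3]1=[CH:2][CH:4]=[CH:1][CH2:8][S:7]1>>COC(=O)[C:3](/[CH:2]=[CH:4]\[CH:1]=[CH2:8])=[S:7]`

The two reactions shown share their class: either one, taken from left to right as drawn, is a six-electron ring opening of a 2H-thiopyran, in which the bond from sulfur to the saturated ring carbon breaks, to an open-chain thiocarbonyl compound with a cis middle double bond.

The single change between the two structures is the group on C3: the 3-nitrophenyl member carries an aryl ring there, the methoxycarbonyl member an ester group. On the left-hand side of each reaction stands a six-membered ring of S7, C3, C2, C4, C1 and C8, in which C8 is a methylene between S7 and C1. The ring has its two double bonds between C3 and C2 and between C4 and C1. On the right-hand side stands an open chain running from S7 through C3, C2, C4 and C1 to C8, with sulfur doubly bonded to C3 at one end and a methylene end at C8.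

S7-C8 breaks, and the ring is open. No new connection between atoms appears. S7-C3 rises to a double bond, C4-C2 rises to a double bond and C8-C1 rises to a double bond. C2-C3 drops to a single bond and C1-C4 drops to a single bond.

On both sides the changed group is bonded directly to C3, an atom whose bonds change, and C3 is bonded to S7, one end of the broken bond. In the 3-nitrophenyl member a ring carbon of the aryl group makes that bond, and the nitro group stands meta to this carbon, on no atom whose bonds change and next to none. In the methoxycarbonyl member the carbonyl carbon makes that bond.

Lower means further towards the negative; at 1.0 kcal/mol or less apart, two reaction energies are too close to call; structures are not part of the comparison: reactants and products are those optimised at B3LYP-D3(BJ)/def2-SVP for both levels; for both members the reaction energy is taken between the reactant and the product, each at its lowest located minimum, right-hand side less left-hand side; only the level changes; the reaction energies stay electronic and in the gas phase. At B3LYP-D3(BJ)/def2-SVP, 15.8 kcal/mol is computed as the reaction energy of the 3-nitrophenyl member, 19.2 kcal/mol as that of the methoxycarbonyl member: the 3-nitrophenyl member is lower in reaction energy by 3.4 kcal/mol. At B3LYP-D3(BJ)/def2-TZVP the 3-nitrophenyl member shows a reaction energy of 16.0 kcal/mol, the methoxycarbonyl member one of 19.9 kcal/mol: the 3-nitrophenyl member is lower in reaction energy by 3.9 kcal/mol. The difference, the methoxycarbonyl member's reaction energy less the 3-nitrophenyl member's, is itself a reaction energy: that of a formal exchange, the methoxycarbonyl member's reaction run forwards and the 3-nitrophenyl member's run backwards. The shifts from B3LYP-D3(BJ)/def2-SVP to B3LYP-D3(BJ)/def2-TZVP are +0.2 kcal/mol (the 3-nitrophenyl member) and +0.7 kcal/mol (the methoxycarbonyl member); the difference reads +3.4 kcal/mol at B3LYP-D3(BJ)/def2-SVP and +3.9 kcal/mol at B3LYP-D3(BJ)/def2-TZVP and so changes by 0.5 kcal/mol. For 263 pairs from 242 reactions of the class, signs aside, the median is 0.6 kcal/mol for a reaction energy's shift and 0.4 kcal/mol for a difference's change, and 0.7 kcal/mol bounds the change in eight pairs out of ten; for the 222 pairs that can be ranked at B3LYP-D3(BJ)/def2-SVP, the ranking at B3LYP-D3(BJ)/def2-TZVP is the same in 216, reversed in none and too close to call in 6; this pair was itself counted. If the pair is a new one of this class, the difference at B3LYP-D3(BJ)/def2-TZVP can be put equal to the one at B3LYP-D3(BJ)/def2-SVP, a rule that is off by 0.7 kcal/mol or less eight times out of ten; the lower member stays the lower in 216 of 222 pairs that can be ranked; one reaction energy alone shifts by 0.6 kcal/mol in the median, more than the 0.4 kcal/mol of a difference but short of double; whether either level is right in itself, these counts do not say. Held against that rule, this pair's difference changes by 0.5 kcal/mol, within the rule's 0.7 kcal/mol; and the 3-nitrophenyl member keeps the lower reaction energy from B3LYP-D3(BJ)/def2-SVP to B3LYP-D3(BJ)/def2-TZVP.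

How often such an estimate holds was counted on some computed cases of the class; for further cases it may hold less often.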